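In `C/[N:4]=[CH:1]/[CH-:6][N+:9]#[C:2]c1cccc(C(F)(F)F)c1>>C[n:4]1[cH:1][cH:6][n:9][c:2]1-c1cccc(C(F)(F)F)c1` the bond to be made is C2-N4, and it joins the two ends of a chain of five labelled atoms. The step drawn here, read from left to right, is a ring closure of a C-imidoyl nitrile ylide to an imidazole. The reactant is neutral overall and carries two formal charges: N9 bears the positive charge, and C6, which has one hydrogen, bears the negative charge. N9 is triply bonded to C2, and C2 carries a benzene ring whose trifluoromethyl group stands meta to the point of attachment. At the other end of the chain, C1 bears one hydrogen and is doubly bonded to N4, and N4 carries a methyl group. No bond between two labelled atoms is broken outright; the remaining changes are changes of bond order. Written with localised bonds, the product has a double bond where C6-C1 was single, so C6-C1 rises to a double bond. In the same form C1-N4 drops to a single bond, and C2-N9, triple in the reactant, is a double bond. The product is a neutral molecule with a five-membered ring, and both formal charges of the reactant are gone from the drawing. In that ring N4 is the nitrogen bearing the methyl group, N9 is the nitrogen with a free position, and C2, bonded to both nitrogens, bears the aryl group. The barriers told here are electronic energies, all at B3LYP-D3(BJ)/def2-SVP; nothing was optimised in a solvent model: the gas-phase geometries are kept, and the energy in such a model is computed on them as they are; every barrier is taken from the reactant at its lowest located minimum. This step's barrier stands at 1.9 kcal/mol in the gas phase and at 2.6 kcal/mol in a conductor-like polarizable continuum model of acetonitrile: a change of +0.7 kcal/mol. Taking the 77 counted steps of the class together, the barrier shifts by a median of +0.9 kcal/mol, in eight of ten steps by +0.5 kcal/mol to +1.3 kcal/mol; this step is one of the counted; it lies within that span. Where a further step of this class comes in, add 0.9 kcal/mol to the value in the gas phase, and the result estimates that step's barrier in the conductor-like model of acetonitrile, in most cases within 0.4 kcal/mol (so far does the span reach from its median); that margin is on the change of medium alone. This step's barrier by the rule is 1.9 kcal/mol plus 0.9 kcal/mol, which is 2.8 kcal/mol; the calculation in the conductor-like model of acetonitrile gives 2.6 kcal/mol, a distance of 0.2 kcal/mol, inside the margin; without the 0.9 kcal/mol of the rule the gap is 0.7 kcal/mol.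

How often such an estimate holds was counted on some computed cases of the class; for further cases it may hold less often.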